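Notes to self, worked from the drawing. The reaction: `C/[CH:3]=[N+:2](/C)[O-:4].C/[N:6]=[CH:7]/CC(F)(F)F>>C[C@H:3]1[N:2](C)[O:4][C@H:7](CC(F)(F)F)[N:6]1C`. Start with the left partner. C3 carries a methyl group and one hydrogen and is double-bonded to N2. N2 carries a methyl group of its own and a formal positive charge, and O4, bonded to N2, has a formal negative charge. C3 and O4 are the two ends of the chain C3, N2, O4. Now the right partner. N6 carries a methyl group and is double-bonded to C7. C7 carries one hydrogen and a methylene group, and the trifluoromethyl group is bonded to that methylene, one carbon away from C7.

As drawn, from left to right, this step is a 1,3-dipolar cycloaddition of a nitrone to an imine.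

Reading across the arrow, two bonds form: C3-N6 and O4-C7. C3-N2 drops to a single bond, and N6-C7 drops to a single bond. The formal charges on N2 and O4 are gone on the right of the arrow. The methyl groups remain on C3, N2 and N6, and the side chain with the trifluoromethyl group remains on C7. The product as drawn holds one ring of five atoms. In that ring N2 and O4 are neighbours, O4 is joined to C7, and N6 stands between C3 and C7. C3 and C7 are the two stereocentres drawn there. This path runs through the exo transition state.

Now the conventions for these notes. What follows is electronic energy at B3LYP-D3(BJ)/def2-SVP in the gas phase wherever nothing else is named, with each barrier counted from the complex of the two partners. By bond order is meant the Wiberg bond order in the IAO basis.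

Then the path, from the reactant end. Take C3 and N6, and O4 and C7, at a point on the climb. At 51% of the stretch of the path in which the bonds change the electronic energy at B3LYP-D3(BJ)/def2-SVP in the gas phase is 24.1 kcal/mol above the complex of the two partners, with C3-N6 at 2.23 Å (bond order 0.28), O4-C7 at 2.01 Å (0.36).

Where does the transition state lie? The transition state comes at 58% of the stretch of the path in which the bonds change.

And how far along is it by bond order? The two forming bonds have made 44% of their change in bond order at the transition state, on average: by that measure (under 40% early, over 60% late) it is central; where it lies on the way, in per cent of the stretch, is another measure.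

How high is it? The climb comes out as a 24.9 kcal/mol barrier in electronic energy above the complex of the two partners at B3LYP-D3(BJ)/def2-SVP in the gas phase, and beside it stands a 26.3 kcal/mol barrier in electronic energy above the complex of the two partners at ωB97M-V/def2-TZVP//B3LYP-D3(BJ)/def2-SVP in the gas phase. The path has a single stage.

Then look at C3-N6 and O4-C7. At 99% of the stretch of the path in which the bonds change the electronic energy at B3LYP-D3(BJ)/def2-SVP in the gas phase is 3.6 kcal/mol below the complex of the two partners, with C3-N6 at 1.59 Å (bond order 0.89), O4-C7 at 1.50 Å (0.90). At 99% of that stretch the path is not yet at its end: the energy there lies 7.0 kcal/mol above the minimum at the product end of the path. The calculation gives a reaction energy of -10.6 kcal/mol in electronic energy between the minima at the two ends of the path at B3LYP-D3(BJ)/def2-SVP in the gas phase.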